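What has to happen to the bonds in `CC(=O)Oc1ccc(/[C:4](=[N:6]\C)[N:7]=[N+:9]=[N-:2])cc1>>CC(=O)Oc1ccc(-[c:4]2[n:6](C)[n:2][n:9][n:7]2)cc1`, and how far does the barrier of this step depend on the way it is calculated?

Let us take it slowly. The one bond to be made is N6-N2, from the imine nitrogen N6 to the end nitrogen N2 of the azide, and what gives way is bond order, in N6-C4 and N9-N2. The step drawn here, read from left to right, is an azide-tetrazole ring closure.

Start with the reactant, a single molecule that holds every atom of the product. Its centre is C4, which carries three things: a double bond to N6, a single bond to N7, and a benzene ring. N6 bears a methyl group. N7 opens the azide chain N7, N9, N2, in which N9 is drawn with a positive formal charge and N2 with a negative one. The benzene ring carries an acetate ester, joined through its oxygen at the position para to C4, and this group is drawn unchanged on both sides of the arrow.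

Now the changes. N6 and N2 are the two ends of the open chain N6, C4, N7, N9, N2, so N6-N2 closes a five-membered ring. C4-N7 gains double-bond character. N6-C4 and N9-N2 are drawn double in the reactant, and in the product each is a bond of the new ring. Nothing leaves the molecule, so reactant and product are isomers. The product is a tetrazole, its new ring made of one carbon and four nitrogens: C4 now bears the benzene ring as a substituent, N6 bears the methyl group, and the two formal charges of the azide are gone.

Both barriers are electronic energies in the gas phase, counted from the reactant at its lowest located minimum, on geometries from B3LYP-D3(BJ)/def2-SVP. 13.5 kcal/mol at B3LYP/def2-SVP, 12.9 kcal/mol at B3LYP-D3(BJ)/def2-SVP: this step's barrier moves by -0.6 kcal/mol between the two. Its class, 355 steps computed alike, has a median of -0.6 kcal/mol for that change, with eight of ten from -1.0 kcal/mol to -0.5 kcal/mol: this step lies inside that span. The barrier at B3LYP/def2-SVP with the class's median added came within 0.4 kcal/mol of the barrier at B3LYP-D3(BJ)/def2-SVP in eight of ten or more of these steps: allow for as much on a next step of the class. For this step too the sum came within the allowance: 12.9 kcal/mol, 0.0 kcal/mol from its barrier at B3LYP-D3(BJ)/def2-SVP.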